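Read the groups in `C[C:7](C)([O:8][C:5](=[O:9])N(c1n(-c2c(cccc2)O)c2c(n1)cccc2)CC1CC1)[CH3:3]>>[CH2:3]=[C:7](C)C.c12nc(N(CC3CC3)[C:5](=[O:8])[OH:9])n(c1cccc2)-c1c(cccc1)O` off the left side. C7 is a quaternary carbon: it carries two methyl groups, the carbon C3 and the oxygen O8. C3 is a third methyl carbon, and H3 is one of its hydrogens. O8 joins C7 to the carbonyl carbon C5, whose double bond runs to O9. C5 also bears a nitrogen with a cyclopropylmethyl group and a benzimidazole ring, and that ring carries a hydroxyphenyl group on a ring nitrogen.

The drawing shows a loss of isobutene from a tert-butyl carbamate.

Which bonds change? One bond forms, O9-H3, and two break, C7-O8 and C3-H3. C5-O9 drops to a single bond, O8-C5 rises to a double bond, and C7-C3 turns into a double bond. In the product the former H3 is bonded to O9, and O8 is the carbonyl oxygen.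

How far do the two breaking bonds stretch, and how close does H3 come to O9? In the reactant, the computation yields C7-O8 at 1.47 Å at the path's reactant end and C3-H3 measuring 1.09 Å at the reactant end of the path. The saddle point shows lengths of 1.44 Å for O9-H3 and 2.26 Å for C7-O8 and 1.24 Å for C3-H3. The optimised product structure has an O9-H3 separation of 0.98 Å at the product end of the path.

Wiberg bond orders were computed with GFN2-xTB. What are those orders at the saddle point? For the two bonds to H3, the transition state has C3-H3 with a bond order of 0.55 at the saddle point and O9-H3 with a bond order of 0.26. The bond that joins the tert-butyl group to the carbamate oxygen appears as C7-O8 with a bond order of 0.16. Around C5 and C7, the same structure has C5-O9 with a bond order of 1.31, O8-C5 with a bond order of 1.46 and C7-C3 with a bond order of 1.37.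

How large is the barrier, and where does the step end? Barriers start from the starting minimum, in gas-phase electronic energy. OrbMol v2 (a neural network potential) gave the coordinates and energies. The potential was fitted to ωB97M-V/def2-TZVPD. A small network taught on like steps at the potential's target DFT level adjusted the electronic energies and left the geometries unchanged. The computation yields an activation barrier of 39.6 kcal/mol. For the step as a whole, it comes to an energy change of 11.4 kcal/mol, between the two end minima, where the products stay together as one complex. A single starting conformer underlies the barrier. Zero-point energy is not part of the electronic energies, while a hydrogen moves in this step. A hydrogen bond that is not drawn joins a hydroxyl hydrogen to O9 at the start and at the transition state.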